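Groups on the reacting atoms, straight off the drawing of `C[N-:5][N+:2]#[C:8]C(F)(F)F.CC[C:6]#[C:7]C>>CC[c:6]1[n:5](C)[n:2][c:8](C(F)(F)F)[c:7]1C`: a methyl group on N5, a trifluoromethyl group on C8, an ethyl group on C6, a methyl group on C7. As drawn, from left to right, this step is a 1,3-dipolar cycloaddition of a nitrile imine to an alkyne.

The nitrile imine `C[N-:5][N+:2]#[C:8]C(F)(F)F` offers a chain of three reacting atoms: N5, N2 and C8. N5 carries the formal negative charge and has two bonds, one to its methyl carbon and one to N2. N2 carries the formal positive charge, has no substituent of its own, and is joined to C8 by a triple bond. The one other neighbour of C8 is the trifluoromethyl carbon, with its three fluorines. The two formal charges cancel, so the molecule is neutral overall.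

Next comes the alkyne `CC[C:6]#[C:7]C`. Its triple bond C6-C7 lies inside the chain, neither end carries a hydrogen, and the two ends bear different groups.

Two bonds form in this step: C8-C7 and N5-C6. No bond breaks as drawn. The pairing is read straight from the labels: the carbon with the trifluoromethyl group bonds to the alkyne carbon with the methyl group, and the nitrogen with the methyl group bonds to the alkyne carbon with the ethyl group.

The product `CC[c:6]1[c:7](C)[c:8](C(F)(F)F)[n:2][n:5]1C` holds a new five-membered ring, running N5, N2, C8, C7, C6. The formal charges are gone, and C8-N2 and C7-C6 are drawn as ring bonds. Every atom of both molecules stays in it.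

Both barriers are electronic energies in the gas phase, counted from the separated molecules, on geometries from B3LYP-D3(BJ)/def2-SVP. +3.7 kcal/mol: by so much this step's barrier moves from B3LYP-D3(BJ)/def2-SVP, 5.3 kcal/mol, to B3LYP-D3(BJ)/def2-TZVP, 9.0 kcal/mol. Over 108 steps of the class, computed alike, that change has a median of +2.5 kcal/mol; its middle eight tenths run from +1.9 kcal/mol to +3.6 kcal/mol: this step lies over the upper end of that span. A next step of this class computed alike: its barrier at B3LYP-D3(BJ)/def2-SVP plus the class's median, give or take 1.1 kcal/mol, is what to expect at B3LYP-D3(BJ)/def2-TZVP: it held in eight of ten or more of these steps. For this step the sum did not come within the allowance: 7.8 kcal/mol, 1.2 kcal/mol from its barrier at B3LYP-D3(BJ)/def2-TZVP; with nothing added the two barriers lie 3.7 kcal/mol apart; this step is itself among the 108 steps counted.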